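What could the forecaster see, and what was hidden from it? It saw the two reactants, `CC[CH:4]=[O:3]` and `C[CH2:9][CH2:1][NH2:7]`, the two products, `[NH:7]=[CH2:1]` and `CC[CH:4]([OH:3])[CH2:9]C`, and the list of bonds that change. It saw no energy, no length and no bond order.

The drawn structures say this much. C9-C4 forms and H7-O3 forms. C1-C9 breaks and N7-H7 breaks. C1-N7 rises to a double bond, and C4-O3 drops to a single bond. The reacting atoms form a ring of six atoms at the transition state.

How did the forecaster get from there to a barrier? The forecaster reasoned that the carbon handed over is a saturated alkyl carbon with no pi system to help it. It thought that C9 would have to stay partly bonded to both C1 and C4, and it expected that arrangement to be very costly. The forecaster judged that neither the ethyl group on the aldehyde nor the methyl group on C9 would stabilise developing charge much. The expected barrier was therefore one above the values usual for pericyclic reactions.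

How did it get to the lengths? The forecaster argued that an alkyl group handed between two carbons should show both partial bonds strongly stretched. It expected an energy balance that costs energy, because a carbonyl pi bond would be traded for a weaker imine pi bond. The forecaster inferred that the breaking bond C1-C9 should be considerably elongated, and that the forming bond C9-C4 should be slightly shorter than it. The forecaster concluded that the transition state should be late.

Bond orders (Wiberg, IAO basis) and IAO charges are ours, at B3LYP-D3(BJ)/def2-SVP on the geometries of the RGD1 data set. The saddle point and the energies are that set's own: electronic energies at B3LYP-D3/TZVP in the gas phase, each side as the set optimised it, each molecule on its own. The set assigned the saddle point to this reaction with a trained classifier, and it reports no path followed from it at a DFT level.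

What has to be known to begin with is the geometry of the carbon transfer. For the forming carbon-carbon bond, the optimised saddle point has C9-C4 at 2.16 Å at the transition state. On this length: the forecast of 2.10 Å for C9-C4 came out 0.06 Å too short, which counts as a hit. The breaking carbon-carbon bond comes next, and the same structure shows C1-C9 at 2.42 Å. The forecast of 2.25 Å for C1-C9 came out 0.17 Å too short.

What of the hydrogen between nitrogen and oxygen? The geometry shows N7-H7 at 1.10 Å and H7-O3 at 1.45 Å.

Lengths alone do not say what share of its change a bond has made. The bond orders answer that for the two carbon-carbon bonds: C1-C9 has made 69% of its change in bond order, and C9-C4 has made 48% of its change in bond order. For the two bonds to hydrogen, N7-H7 has made 30% of its change in bond order, and H7-O3 has made 27% of its change in bond order. The two bonds that only change their order appear as C1-N7 with a bond order of 1.56 and C4-O3 with a bond order of 1.43. Over the four bonds as a group, on average the four forming and breaking bonds stand at 43% of their change in bond order. As to where the saddle point stands between the two sides, the blind forecast that the transition state would be late does not hold: this is a central transition state.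

How evenly do the bonds change? The measure for that is a synchronicity of 0.76 at the transition state.

Now the energies. What does the exchange of bonds cost between the two sides? The calculation finds a reaction energy of 10.3 kcal/mol. For the way back there is a reverse barrier above the separate products that comes to 55.6 kcal/mol. And how high is the forward climb? The computed answer is a barrier above the separate reactants that comes to 65.9 kcal/mol. Set against that figure, the blind forecast of 80.0 kcal/mol for the barrier came out 14.1 kcal/mol too high.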